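A: Start from the reactant as drawn, `C[C:5](=O)[O:1][C:2](O)=[C:8]=N`. O1 links two carbons. On one side stands C5, which carries a methyl group and a carbonyl oxygen. On the other side stands C2, which carries a hydroxyl group and is doubly bonded to C8. C8 in turn is doubly bonded to a nitrogen that bears one hydrogen.

B: And the product?

A: `[H]/N=[C:8](/[C:5](C)=O)[C:2](O)=[O:1]`. The acetyl group now stands on C8. C2 has become the carbon of a carboxylic acid group, and the nitrogen keeps its double bond to C8.

B: Then read off the bonds.

A: C8-C5 forms. C5-O1 breaks. C2-O1 rises to a double bond, and C2-C8 drops to a single bond. The acetyl carbon moves from the oxygen to the carbon two atoms along.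

B: Which atoms take part at the saddle point?

A: C5, O1, C2 and C8. At the saddle point these reacting atoms form a ring of four.

B: How high is the climb over such a ring, and how does the number move when the level changes?

A: The convention comes before any energy: barriers are counted from the minimum at the reactant end of the path; unless something else is named they are given in electronic energy, in the gas phase, at B3LYP-D3(BJ)/def2-SVP. The saddle point and the minima on both sides were optimised there, and every other level is a single point on those geometries. For the climb the calculation gives a barrier of 39.2 kcal/mol in electronic energy above the minimum at the reactant end of the path at B3LYP-D3(BJ)/def2-SVP in the gas phase.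

B: And where does the path end?

A: The calculation gives a reaction energy in electronic energy between the minima at the two ends of the path at B3LYP-D3(BJ)/def2-SVP in the gas phase that comes to -30.2 kcal/mol.

B: What does the next level give for the climb?

A: The calculation then gives a barrier of 40.6 kcal/mol in electronic energy above the minimum at the reactant end of the path at B3LYP/def2-SVP//B3LYP-D3(BJ)/def2-SVP in the gas phase. Put as a shift, at B3LYP-D3(BJ)/def2-SVP, in electronic energy, the D3(BJ) dispersion term lowers the barrier, counted from the minimum at the reactant end of the path, by 1.4 kcal/mol.

B: Two levels are left. What does the next of them give?

A: The calculation gives a barrier of 44.5 kcal/mol in electronic energy above the minimum at the reactant end of the path at M06-2X/def2-TZVP//B3LYP-D3(BJ)/def2-SVP in the gas phase. Against the geometry's own level, in electronic energy in the gas phase, the change from B3LYP-D3(BJ)/def2-SVP to M06-2X/def2-TZVP//B3LYP-D3(BJ)/def2-SVP raises the barrier, counted from the minimum at the reactant end of the path, by 5.2 kcal/mol. For the end of the path the same level gives a reaction energy in electronic energy between the minima at the two ends of the path at M06-2X/def2-TZVP//B3LYP-D3(BJ)/def2-SVP in the gas phase that comes to -27.6 kcal/mol.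

B: And the remaining one?

A: There the calculation gives a barrier of 41.2 kcal/mol in electronic energy above the minimum at the reactant end of the path at ωB97M-V/def2-TZVP//B3LYP-D3(BJ)/def2-SVP in the gas phase. As for the shift, in electronic energy in the gas phase, the change from B3LYP-D3(BJ)/def2-SVP to ωB97M-V/def2-TZVP//B3LYP-D3(BJ)/def2-SVP raises the barrier, counted from the minimum at the reactant end of the path, by 2.0 kcal/mol.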